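In `C[C:4]#[N+:5][CH2-:1].C[N:8]=[CH2:2]>>C[C:4]1=[N:5][CH2:1][N:8](C)[CH2:2]1` the bonds to be made are C4-C2 and C1-N8, while C2-N8 drops to a single bond. As drawn, from left to right, this step is a 1,3-dipolar cycloaddition of a nitrile ylide to an imine. The ylide `C[C:4]#[N+:5][CH2-:1]` is a chain of three heavy atoms: C4 carries a methyl group and is triple-bonded to N5, which bears a formal positive charge, and N5 is singly bonded to the methylene end C1, which bears a formal negative charge. The imine `C[N:8]=[CH2:2]` has a methylene end, C2, double-bonded to N8, and N8 carries a methyl group. The product `C[C:4]1=[N:5][CH2:1][N:8](C)[CH2:2]1` is an uncharged five-membered ring of C4, N5, C1, N8 and C2. In it C4 bears a double bond to N5, and N8 is an amine nitrogen with three single bonds. Counted from the separated molecules: electronic energies, gas phase, geometries from B3LYP-D3(BJ)/def2-SVP throughout. At M06-2X/def2-TZVP this step's barrier is 5.5 kcal/mol, at ωB97M-V/def2-TZVP 5.3 kcal/mol: a move by -0.2 kcal/mol. Of its class 30 steps are computed alike: for them that move has a median of -0.4 kcal/mol, and eight of ten lie between -0.7 kcal/mol and -0.1 kcal/mol: this step lies inside that span. What carries over to a next step computed alike is the barrier at M06-2X/def2-TZVP plus the class's median, with an allowance of 0.3 kcal/mol, as an estimate of the barrier at ωB97M-V/def2-TZVP: of the steps counted, eight of ten or more bear that out. This step itself: 5.5 kcal/mol at M06-2X/def2-TZVP against 5.3 kcal/mol at ωB97M-V/def2-TZVP, 0.2 kcal/mol apart; with the median added 5.1 kcal/mol, 0.2 kcal/mol apart: within the allowance. This step is itself among the 30 steps counted.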